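Read the reactant `[H]/N=[C:1](\C)[N:7](N)C[C:8](O)=[O:9]` from left to right. C1 is an amidine carbon: it carries a methyl group, a doubly bonded imine nitrogen with its hydrogen, and the singly bonded N7. N7 bears an amino group and a methylene carbon, and that methylene carbon leads on to C8, the carbon of a carboxylic acid, with its hydroxyl group and the carbonyl oxygen O9. In the product `[H]/N=[C:1](\C)[O:9][C:8]1(O)C[N:7]1N` the acetimidoyl unit has moved from nitrogen to oxygen. The bond N7-C1 breaks. The bond C1-O9 forms. The bond N7-C8 forms, so N7, the methylene carbon and C8 make up a three-membered ring. The bond C8-O9 drops to a single bond. C8 ends up with four single bonds: to the hydroxyl group, to O9, to N7 and to the methylene carbon. The atoms C1, N7, C8 and O9 are the four that trade partners, and they make a ring of four atoms at the transition state.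

What would one expect from the drawings alone? The forecaster reasoned that O9 would attack C1 as the natural opening move. It reasoned that N7 would then let go of C1, and that only afterwards would N7 reach across to C8 to close the small ring. The cleavage of N7-C1 was therefore expected to come before the making of N7-C8. The forecaster pictured the ring closure as a separate second phase behind the one transition state, so that the path would run in two stages. The forecaster argued that a small ring, a lost carbonyl group and a disrupted amidine should put the product well above the reactant, and that this should push the transition state to the late side. With no catalyst to help, the barrier was expected to be very high.

Now to the calculation, with two conventions set down: energies are given in electronic energy at B3LYP-D3(BJ)/def2-SVP in the gas phase, unless something else is named, and a barrier is counted from the minimum at the reactant end of the path, and by bond order is meant the Wiberg bond order in the IAO basis, by charge the IAO charge.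

The place to look at the start of the path is the gap between N7 and C8, set against the gap between C1 and O9: at 3% of the stretch of the path in which the bonds change the electronic energy at B3LYP-D3(BJ)/def2-SVP in the gas phase is 33.9 kcal/mol above the minimum at the reactant end of the path, with N7-C8 at 2.03 Å (bond order 0.11), C1-O9 at 2.30 Å (0.03), N7-C1 at 1.41 Å (1.06).

From there the thing to watch is which of the three bonds moves. On the sequence, the blind forecast that N7-C1 would change before N7-C8 along the path does not hold: along the path N7-C8 changes before N7-C1. Along the path N7-C8 changes before C1-O9. Whether there is a separate closing phase is the next question, and the blind forecast that the path would run in two stages does not hold: the path runs in one stage.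

Next comes the top of the path. For this four-atom exchange the computed profile has a barrier in electronic energy above the minimum at the reactant end of the path at B3LYP-D3(BJ)/def2-SVP in the gas phase that comes to 87.8 kcal/mol. A single-point check on the same geometries shows a barrier in electronic energy above the minimum at the reactant end of the path at ωB97M-V/def2-TZVP//B3LYP-D3(BJ)/def2-SVP in the gas phase that comes to 85.2 kcal/mol. As to the height, the blind forecast of 50.0 kcal/mol for the barrier in electronic energy above the minimum at the reactant end of the path at B3LYP-D3(BJ)/def2-SVP in the gas phase lies 37.8 kcal/mol under the calculated value. The blind forecast that the transition state would be late holds: judged by how far the bond changes have come, the transition state is late.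

What is left to look at is the product end, where the acetimidoyl unit hangs on O9 and the three-membered ring is in place: at 98% of the stretch of the path in which the bonds change the electronic energy at B3LYP-D3(BJ)/def2-SVP in the gas phase is 61.7 kcal/mol above the minimum at the reactant end of the path, with N7-C8 at 1.42 Å (bond order 0.95), C1-O9 at 1.41 Å (0.93), N7-C1 at 2.32 Å (0.04).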